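`C[NH:6][CH:4](C)[CH:7]=O`

Start with the ring of four atoms in which the bonds change: N6, H6, C7 and C4. Take a pencil and trace it; all of today's case happens around that ring.

Here is the reaction as drawn: `C[NH:6][CH:4](C)[CH:7]=O>>C/[N:6]=[CH:4]/C.O=[CH2:7]`. What do you have on the left? The reactant `C[NH:6][CH:4](C)[CH:7]=O` is one small molecule. N6 carries a methyl group and H6, and it is bonded to C4. C4 carries another methyl group and its own hydrogen, and it is bonded to C7. C7 carries a hydrogen and a doubly bonded oxygen. And on the right? There are two molecules, `C/[N:6]=[CH:4]/C` and `O=[CH2:7]`. One of them joins N6 and C4 by a double bond, and each of these atoms keeps its methyl group. The other holds C7 with its oxygen and two hydrogens, the former H6 among them.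

So which bonds have to change? Compare the two sides. H6 leaves N6, so N6-H6 breaks. H6 ends up on C7, so C7-H6 forms. C7 leaves C4, so C4-C7 breaks. C4-N6 rises to a double bond. That makes one bond formed, two broken and one changed in order, all of them in the ring you traced.

What is open? Three things. How high is the climb through that ring? Where on the path does the transition state lie? And do the bonds change together, or one after the other? Keep these questions with you as we walk along the path from the reactant end.

First, a word on conventions. What follows is electronic energy at B3LYP-D3(BJ)/def2-SVP in the gas phase wherever nothing else is named, with each barrier counted from the minimum at the reactant end of the path. Bond orders are Wiberg bond orders in the IAO basis.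

Now the walk. Where does the transition state lie? The transition state comes at 32% of the stretch of the path in which the bonds change. Judged by how far the bond changes have come, the transition state is central.

Look there at the two bonds to H6 and at C4-C7. At 32% of the stretch of the path in which the bonds change the electronic energy at B3LYP-D3(BJ)/def2-SVP in the gas phase is 77.8 kcal/mol above the minimum at the reactant end of the path, with C7-H6 at 1.22 Å (bond order 0.66), N6-H6 at 1.69 Å (0.20), C4-C7 at 1.64 Å (0.76).

How high is the climb, then? The calculation arrives at a barrier of 77.8 kcal/mol in electronic energy above the minimum at the reactant end of the path at B3LYP-D3(BJ)/def2-SVP in the gas phase. Beside it stands a barrier of 82.6 kcal/mol in electronic energy above the minimum at the reactant end of the path at ωB97M-V/def2-TZVP//B3LYP-D3(BJ)/def2-SVP in the gas phase.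

Does the path pause anywhere on the way? The path has a single stage. And the sequence of the bonds? Along the path C4-C7 lags behind C7-H6, and along the path C4-C7 lags behind N6-H6.

Now move on along the stretch, and look again at the same three bonds. At 97% of the stretch of the path in which the bonds change the electronic energy at B3LYP-D3(BJ)/def2-SVP in the gas phase is 37.0 kcal/mol above the minimum at the reactant end of the path, with C7-H6 at 1.11 Å (bond order 0.90), N6-H6 at 2.27 Å (0.01), C4-C7 at 2.19 Å (0.14). The point at 97% of that stretch is not the path's end: its energy stands 20.2 kcal/mol above the minimum at the product end of the path. The calculation yields a reaction energy in electronic energy between the minima at the two ends of the path at B3LYP-D3(BJ)/def2-SVP in the gas phase that comes to 16.8 kcal/mol.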